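Exam question: trace the step `CC(C)C[C:9]#[N+:7][CH2-:5].CN(C)[C:1]#[N:2]>>CC(C)C[C:9]1=[N:7][CH2:5][N:2]=[C:1]1N(C)C` along its path from the reactant end to the product end.

Answer: C9-C1 and C5-N2 have to be made. No bond has to be broken outright. The triple bond C1-N2 of the cyano group drops to a double bond in the drawn product, and so does the triple bond C9-N7. Each new bond joins an atom of one molecule to an atom of the other. In `[CH2-:5][N+:7]#[C:9]CC(C)C`, C5 is a methylene end with a formal negative charge, N7 bears a formal positive charge, and C9 carries the isobutyl group. In `CN(C)[C:1]#[N:2]`, C1 carries the dimethylamino group and N2 is the terminal nitrogen, bonded to C1 alone. The step starts from two molecules and gives one, with no atom lost. The drawn product is `CC(C)C[C:9]1=[N:7][CH2:5][N:2]=[C:1]1N(C)C`, a five-membered ring with two ring nitrogens. In that ring, C5 stands between N7 and N2 and keeps its two hydrogen atoms, C1 keeps the dimethylamino group, and C9 keeps the isobutyl group. The step drawn here, read from left to right, is a 1,3-dipolar cycloaddition of a nitrile ylide to a cyano group.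

Energies are given in electronic energy at B3LYP-D3(BJ)/def2-SVP in the gas phase and a barrier is counted from the complex of the two partners, unless something else is named. Bond orders are Wiberg bond orders in the IAO basis. What has to be settled is where on the path the barrier stands, how high it is and how far the two new bonds have come there.

The atoms to watch on the path are C9, C1, C5 and N2: 24% of the way along the stretch of the path in which the bonds change, the electronic energy at B3LYP-D3(BJ)/def2-SVP in the gas phase lies 12.5 kcal/mol above the complex of the two partners; C9-C1 measures 2.34 Å (bond order 0.18), C5-N2 measures 2.64 Å (0.11).

Where does the transition state lie? The transition state lies at 35% of the stretch of the path in which the bonds change. What do the two new bonds measure there? 35% of the way along the stretch of the path in which the bonds change, the electronic energy at B3LYP-D3(BJ)/def2-SVP in the gas phase lies 13.5 kcal/mol above the complex of the two partners; C9-C1 measures 2.20 Å (bond order 0.30), C5-N2 measures 2.51 Å (0.19). How high is the barrier there? The calculation finds a barrier that comes to 13.5 kcal/mol above the complex of the two partners, in electronic energy at B3LYP-D3(BJ)/def2-SVP in the gas phase. Beside it stands a barrier that comes to 13.7 kcal/mol above the complex of the two partners, in electronic energy at ωB97M-V/def2-TZVP//B3LYP-D3(BJ)/def2-SVP in the gas phase. Is this transition state early or late? Early or late is judged here by the bond orders: on average the two forming bonds have come 24% of their way at the transition state (early under 40%, late over 60%), which makes it early; the place on the way, in per cent of the stretch, is a second measure. Along the path the bonds change in one stage.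

Then C9-C1 and C5-N2 are the bonds to read again: 75% of the way along the stretch of the path in which the bonds change, the electronic energy at B3LYP-D3(BJ)/def2-SVP in the gas phase lies 15.3 kcal/mol below the complex of the two partners; C9-C1 measures 1.71 Å (bond order 0.84), C5-N2 measures 1.98 Å (0.73).

The path goes on beyond the point at 75% of that stretch: the energy there is still 45.3 kcal/mol above the minimum at the product end of the path. The calculation gives a reaction energy of -60.6 kcal/mol between the minima at the two ends of the path, in electronic energy at B3LYP-D3(BJ)/def2-SVP in the gas phase.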